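`C[C:8]1(C)[CH:5]=[CH:1][CH:2]=[C:9](C2CC2)[S:7]1`

Two methyl groups sit on C8 and a cyclopropyl group sits on C9 in `C[C:8]1(C)[CH:5]=[CH:1][CH:2]=[C:9](C2CC2)[S:7]1>>C[C:8](C)=[CH:5]/[CH:1]=[CH:2]\[C:9](C1CC1)=[S:7]`; C8 and C9 are the two ring carbons bonded to S7. The step drawn here, read from left to right, is a six-electron ring opening of a 2H-thiopyran, in which the bond from sulfur to the saturated ring carbon breaks, to an open-chain thiocarbonyl compound with a cis middle double bond. The reactant has a six-membered ring of S7, C8, C5, C1, C2 and C9. C8 bears no hydrogen, while C5, C1 and C2 bear one hydrogen each. The ring double bonds are drawn at C5-C1 and C2-C9, and S7 has single bonds to C8 and C9. S7-C8 breaks, which opens the ring. C5-C1 drops to a single bond, and C2-C9 drops to a single bond. S7-C9 rises to a double bond, C8-C5 rises to a double bond, and C1-C2 rises to a double bond. In the open-chain product, S7 is a terminal thiocarbonyl sulfur on C9, the carbon with the cyclopropyl group, and C8 is an alkene end with two methyl groups. The new C1-C2 double bond is the cis one at the middle of the chain. Gas phase, electronic energies, barriers from the reactant at its lowest located minimum; the geometries come from B3LYP-D3(BJ)/def2-SVP. Between M06-2X/def2-TZVP and ωB97M-V/def2-TZVP this step's barrier moves by +1.2 kcal/mol: from 29.3 kcal/mol to 30.5 kcal/mol. Its class, 290 steps computed alike, has a median of +1.2 kcal/mol for that change, with eight of ten from +0.8 kcal/mol to +1.4 kcal/mol: this step lies inside that span. For a next step computed alike expect the barrier at ωB97M-V/def2-TZVP within 0.4 kcal/mol of its barrier at M06-2X/def2-TZVP plus the class's median: eight of ten or more of the counted steps lay inside. With nothing added this step's barriers at M06-2X/def2-TZVP and at ωB97M-V/def2-TZVP lie 1.2 kcal/mol apart; the median puts the sum at 30.5 kcal/mol, a distance of 0.0 kcal/mol: within the allowance. The 290 steps counted include this step.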